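Right, I take this one atom at a time. I read the groups off the step as drawn: `C[C:1]#[N+:2][N-:3]c1ccccc1.NC(=O)[CH:9]=[CH2:4]>>C[C:1]1=[N:2][N:3](c2ccccc2)[C@H:9](C(N)=O)[CH2:4]1`. In `C[C:1]#[N+:2][N-:3]c1ccccc1`, C1 carries a methyl group and N3 carries a phenyl ring. N2 sits between them and bears the formal plus charge. N3 bears the formal minus charge. In `NC(=O)[CH:9]=[CH2:4]`, C9 carries the amide group and one hydrogen, and C4 is the methylene end.

Now the right side, `C[C:1]1=[N:2][N:3](c2ccccc2)[C@H:9](C(N)=O)[CH2:4]1`. The methyl group is still on C1, the phenyl ring is still on N3, and the amide group is still on C9. The right side shows no formal charges. That structure holds a five-membered ring besides the phenyl ring. On the right, C9 bears four different groups: hydrogen, the amide group, N3 and C4.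

I commit to the bond changes. C1, N2 and N3 are joined in a row, and C4 and C9 are joined to each other. C1-C4 forms. N3-C9 forms. That makes two new bonds, one at each end of the row. C4-C9 drops to a single bond. C1-N2 is drawn triple on the left and double on the right. The carbon-oxygen double bond of the amide group is drawn alike on both sides.

The step drawn here, read from left to right, is a 1,3-dipolar cycloaddition of a nitrile imine to an alkene.

C1, C4, N3 and C9 are the atoms I watch from here on. I fix my terms. The setting, unless another is named: electronic energy, B3LYP-D3(BJ)/def2-SVP, the gas phase, with a barrier measured from the complex of the two partners. The charges are IAO charges and the bond orders are of Wiberg's kind, in the IAO basis.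

How high is the transition state? The calculation gives a 9.6 kcal/mol barrier at B3LYP-D3(BJ)/def2-SVP in the gas phase, in electronic energy, above the complex of the two partners. Beside it stands an 11.3 kcal/mol barrier at ωB97M-V/def2-TZVP//B3LYP-D3(BJ)/def2-SVP in the gas phase, in electronic energy, above the complex of the two partners.

Where does the transition state lie? The transition state lies at 27% of the stretch of the path in which the bonds change.

How far have the two forming bonds come there? The two forming bonds have made 19% of their change in bond order at the transition state, on average: by that measure (under 40% early, over 60% late) it is early; where it lies on the way, in per cent of the stretch, is another measure.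

Now I look at the atom pairs C1, C4 and N3, C9. The point at 49% of the stretch of the path in which the bonds change has an electronic energy at B3LYP-D3(BJ)/def2-SVP in the gas phase of 1.7 kcal/mol above the complex of the two partners, with 1.89 Å for C1-C4 (bond order 0.66), 2.36 Å for N3-C9 (0.36).

Do the two bonds change together or one after the other? Along the path C1-C4 changes before N3-C9. C1-C4 is half changed at 41% of the stretch of the path in which the bonds change, and N3-C9 is half changed at 62% of that stretch. Along the path the bonds change in one stage.

I stay with the same two pairs of atoms, C1, C4 and N3, C9, and go on along the path. The point at 97% of the stretch of the path in which the bonds change has an electronic energy at B3LYP-D3(BJ)/def2-SVP in the gas phase of 36.4 kcal/mol below the complex of the two partners, with 1.52 Å for C1-C4 (bond order 0.98), 1.68 Å for N3-C9 (0.85). The point at 97% of that stretch is not the path's end: its energy stands 12.3 kcal/mol above the minimum at the product end of the path. The whole step has a -48.7 kcal/mol reaction energy at B3LYP-D3(BJ)/def2-SVP in the gas phase, in electronic energy, between the minima at the two ends of the path.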